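`COc1ccc([C@@H:4]2[N:2]=[C:1](OC)[CH2:7]2)cc1`

No bond has to be made between atoms that start unbonded, and the one bond to be broken is C7-C4, in the reaction `COc1ccc([C@@H:4]2[N:2]=[C:1](OC)[CH2:7]2)cc1>>COc1ccc(/[CH:4]=[N:2]/[C:1](OC)=[CH2:7])cc1`. The step drawn here, read from left to right, is a four-electron ring opening of a 1-azetine. The reactant is a four-membered ring of N2, C1, C7 and C4, in which N2 and C1 share a double bond and the other three ring bonds are single. C1 bears a methoxy group in addition to its two ring bonds. C7 is a methylene carbon with two hydrogens, and it links C1 to C4. N2 carries no substituent. C4 bears one hydrogen and a para-methoxyphenyl group, and it is the one stereocentre of the reactant, drawn as a single configuration. The molecule therefore holds two methoxy groups: one directly on the ring at C1, the other on the aryl ring attached to C4. No hydrogen moves in this step, and neither methoxy group nor the aryl ring has a bond on the list of changes, so reactant and product are isomers. C7-C4 breaks, and this is the one bond lost; the four-membered ring opens with it. In the open-chain product, C7-C1 rises to a double bond, N2-C4 rises to a double bond, and C1-N2 drops to a single bond, all in the same step. C7 is now a terminal methylene end. C4 is no longer a stereocentre, and the new N2-C4 double bond is drawn with the aryl group and C1 on opposite sides. Both barriers are electronic energies in the gas phase, counted from the reactant at its lowest located minimum, on geometries from B3LYP-D3(BJ)/def2-SVP. Between B3LYP-D3(BJ)/def2-SVP and B3LYP-D3(BJ)/def2-TZVP this step's barrier moves by -1.2 kcal/mol: from 27.2 kcal/mol to 26.0 kcal/mol. Among the 328 steps of its class computed alike the median move is -1.3 kcal/mol; between -1.7 kcal/mol and -0.7 kcal/mol lie eight of ten: this step lies inside that span. A next step of this class computed alike: its barrier at B3LYP-D3(BJ)/def2-SVP plus the class's median, give or take 0.6 kcal/mol, is what to expect at B3LYP-D3(BJ)/def2-TZVP: it held in eight of ten or more of these steps. This step's own sum, 25.9 kcal/mol, misses its barrier at B3LYP-D3(BJ)/def2-TZVP by 0.1 kcal/mol: within the allowance.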